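The forecaster thought at once of the cyano groups on both ends of the carbon-carbon triple bond. The reaction in question is `O=[N+]([O-])c1cccc([C:6]#[N+:1][O-:4])c1.N#C[C:3]#[C:5]C#N>>N#C[c:3]1[c:6](-c2cccc([N+](=O)[O-])c2)[n:1][o:4][c:5]1C#N`. As drawn, from left to right, this step is a 1,3-dipolar cycloaddition of a nitrile oxide to an alkyne. Partner A is `O=[N+]([O-])c1cccc([C:6]#[N+:1][O-:4])c1`, which bears N1, O4 and C6, and partner B is `N#C[C:3]#[C:5]C#N`, which bears C3 and C5. C6 carries the aryl ring, whose nitro group stands meta to it. C6, N1 and O4 make up the three-atom unit, drawn with a positive charge on N1 and a negative charge on O4. C3 and C5 are the two carbons of the triple bond in partner B, and each bears a cyano group. C6-C3 and O4-C5 form in this step, so a ring of five atoms closes, with C6, N1, O4, C5 and C3 as its members.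

The forecaster reasoned that the cyano groups would pull down the orbitals of the alkyne, so that donation from the dipole into the alkyne should be the main interaction. The forecaster argued that the nitro group on the aryl ring would weaken that donation slightly. The barrier above the complex should then be somewhat raised by the nitro group, but it should still be easy to cross. The forecaster expected the carbon end of the dipole to bond ahead of the oxygen end. It reasoned that the oxygen end would be less prone to bond early, so the carbon-oxygen contact should stay the longer one at the transition state. The forecaster inferred that a strongly exothermic ring closure would pass through an early transition state, with both forming bonds still long.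

For the energies that come next, unless something else is named, barriers are counted from the complex of the two partners and given in electronic energy, in the gas phase, at ωB97M-V/def2-TZVP//B3LYP-D3(BJ)/def2-SVP. The energy of the transition state divides into what the partners pay to change shape and what their contact gives back. The 16.7 kcal/mol of electronic energy to distort partner A, the 10.1 kcal/mol of electronic energy to distort partner B and the electronic interaction energy of -17.7 kcal/mol between them add up to the barrier of 9.1 kcal/mol in electronic energy above the separated molecules at B3LYP-D3(BJ)/def2-SVP in the gas phase. Of the two distortions, the electronic distortion energy of partner B at B3LYP-D3(BJ)/def2-SVP in the gas phase, 10.1 kcal/mol, is smaller than that of partner A, 16.7 kcal/mol. The height that the step must clear comes to a barrier of 15.6 kcal/mol at ωB97M-V/def2-TZVP//B3LYP-D3(BJ)/def2-SVP in the gas phase, in electronic energy, above the complex of the two partners. The blind forecast of 12.0 kcal/mol for the barrier in electronic energy above the complex of the two partners at ωB97M-V/def2-TZVP//B3LYP-D3(BJ)/def2-SVP in the gas phase came out 3.6 kcal/mol too low. The whole step carries a -77.6 kcal/mol reaction energy at ωB97M-V/def2-TZVP//B3LYP-D3(BJ)/def2-SVP in the gas phase, in electronic energy, between the minima at the two ends of the path.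

Now the geometry. The optimised transition state has a C6-C3 distance of 2.23 Å at the transition state, set beside a C6-C3 distance of 1.44 Å at the product end of the path. The blind forecast of 2.20 Å for C6-C3 at the transition state came out 0.03 Å too short, which counts as a hit. Turning to the oxygen end of the dipole, the optimised structure shows an O4-C5 distance of 2.19 Å, set beside an O4-C5 distance of 1.34 Å at the product end of the path. For this contact, the blind forecast of 2.45 Å for O4-C5 at the transition state came out 0.26 Å too long.

The electronic picture of the same structure comes next. The bond orders are of Wiberg's kind, in the IAO basis and the charges are IAO charges, at B3LYP-D3(BJ)/def2-SVP. Along the path the bonds change in one stage. The two new bonds stand at a C6-C3 bond order of 0.26 at the transition state and an O4-C5 bond order of 0.24. Within the reacting frame, the calculation has an N1-O4 bond order of 1.43, a C6-N1 bond order of 2.09 and a C3-C5 bond order of 2.27. Measured against the whole path, C6-C3 has made 22% of its change in bond order, and O4-C5 has made 20% of its change in bond order. The two forming bonds have made 21% of their change in bond order on average. On the position of the transition state along the path, the blind forecast that the transition state would be early holds: the transition state is early.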